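`O=[C:5]([CH:7]=[N+:9]=[N-:6])[CH2:8]Cc1c(F)c(F)c(F)c(F)c1F>>[N:6]#[N:9].O=[C:5]=[CH:7][CH2:8]Cc1c(F)c(F)c(F)c(F)c1F`

`O=[C:5]([CH:7]=[N+:9]=[N-:6])[CH2:8]CC1CCC1>>[N:6]#[N:9].O=[C:5]=[CH:7][CH2:8]CC1CCC1`

As drawn, from left to right, either reaction is a Wolff rearrangement.

Same in both the pentafluorophenyl member and the cyclobutyl member: the reacting end of the chain. The carbonyl carbon C5 carries the oxygen and has two carbon neighbours, the diazo carbon C7 and the methylene carbon C8. C7 bears one hydrogen and is double-bonded to N9, which has the formal plus charge; N9 is double-bonded in turn to N6, which has the formal minus charge.

Bond changes, the same for both: C8-C7 forms, C8-C5 breaks, C7-N9 breaks. C8 ends up on C7, and the two nitrogens leave as a unit. C5-C7 rises to a double bond, and N9-N6 becomes the triple bond of dinitrogen.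

The one thing changed is the group at the other end of the chain. C8 is bonded to a second methylene carbon, which carries no label, and that carbon holds the group. In the pentafluorophenyl member it is a six-membered carbon ring with fluorine on all five free ring positions; in the cyclobutyl member it is a saturated four-membered carbon ring. Either way the group's attaching ring carbon is two bonds from C8, with that methylene in between: neither on a reacting atom nor next to one.

Products for both: dinitrogen and a ketene, with C5 double-bonded to the oxygen and to C7, and C7 holding its hydrogen and C8, the chain and its group intact.

The zero of both barriers is the reactant at its lowest located minimum; the numbers compared are barriers at B3LYP-D3(BJ)/def2-SVP in the gas phase; at 1.0 kcal/mol or less a gap counts as too close to call; each structure is optimised at B3LYP-D3(BJ)/def2-SVP, and the harmonic frequencies are computed on it at the same level; zero-point-corrected means that the zero-point energy of the harmonic vibrations is added to the electronic energy.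

The barriers in electronic energy are 44.7 kcal/mol for the pentafluorophenyl member and 43.6 kcal/mol for the cyclobutyl member; the gap is 1.1 kcal/mol, and the lower barrier is the cyclobutyl member's.

For the pentafluorophenyl member the barrier in the zero-point-corrected energy is 40.7 kcal/mol, for the cyclobutyl member it is 40.0 kcal/mol: the two lie 0.7 kcal/mol apart, too close to call.

With the change of the kind of energy the pentafluorophenyl member's barrier moves by -4.0 kcal/mol and the cyclobutyl member's by -3.6 kcal/mol; taken as the cyclobutyl member's barrier less the pentafluorophenyl member's, the gap is -1.1 kcal/mol in electronic energy and -0.7 kcal/mol in the zero-point-corrected energy, a move of 0.4 kcal/mol.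

Across 135 counted pairs of 108 reactions in this class, the same change of the kind of energy moves a barrier by 3.7 kcal/mol in the median and a pair's gap by 0.2 kcal/mol, sizes without sign; eight of ten gaps move by 0.4 kcal/mol or less; among the 64 pairs with a called gap in electronic energy the order is the same in the zero-point-corrected energy for 54, the other way round for none and too close to call for 10; this pair is among those counted.

When a further pair of the class is taken up, carry the gap over from electronic energy to the zero-point-corrected energy unchanged and allow 0.4 kcal/mol, which covers eight cases of ten; against a gap's 0.2 kcal/mol, a barrier's own median move is 3.7 kcal/mol: twice as much or more; how true the harmonic treatment is lies outside these numbers.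

Here the gap moves by 0.4 kcal/mol and so lies within the 0.4 kcal/mol that eight of ten keep; and the order that is called in electronic energy cannot be called in the zero-point-corrected energy.

How often such an estimate holds was counted on some computed cases of the class; for further cases it may hold less often.

With the geometries unchanged, a better level, ωB97M-V/def2-TZVP, gives electronic barriers of 34.6 kcal/mol for the pentafluorophenyl member and 33.4 kcal/mol for the cyclobutyl member.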